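What could be seen before any number existed? The forecaster had the two reactants, `O=[C:7]=[NH:3]` and `C/[C:2](=[N:11]/[O:6][CH3:9])[OH:5]`, and the two products, `C[C:2]([N:11]=[O:6])=[O:5]` and `O=[C:7]([NH2:3])[CH3:9]`. It also had the roster of bonds that change. It had no geometry of the saddle point, no energy and no bond order.

The drawn structures say this much to anyone. C9 is a methyl carbon bonded to O6 in the reactant and to C7 in the product, so O6-C9 breaks and C9-C7 forms. H5 is bonded to O5 in the reactant and to N3 in the product, so O5-H5 breaks and N3-H5 forms. The reacting atoms C7, N3, H5, O5, C2, N11, O6 and C9 make up a ring of eight atoms at the transition state.

How did the forecaster get from there to a barrier? The forecaster judged the shift of H5 to be the easy part of the step. It reasoned that the transfer of the methyl group to C7 would be the demanding part. The forecaster argued that C9 would have to take its bonding electrons away from an oxygen, or else sit as a flat methyl unit between O6 and C7. It thought that a cyclic array could not offer the collinear alignment that a methyl shift should want. The forecaster assumed an energy change near zero, and it concluded that the products would give the barrier no help. A very high barrier was therefore expected.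

What of the geometry? The forecaster pictured the methyl group at a long distance from both partners, and a long C9-C7 separation was expected on that ground. The forecaster reasoned that N3 would become basic and that the oxime fragment would want to give up H5. H5 was expected to lie shifted toward N3 but short of a finished bond. The forecaster inferred that a transition state with its heavy-atom bonds in mid-exchange and no driving force should be central.

The saddle point and the energies are the RGD1 data set's: electronic energies at B3LYP-D3/TZVP in the gas phase, each side as the set optimised it, each molecule on its own. The set assigned the saddle point to this reaction with a trained classifier and reports no path followed from it at a DFT level. Bond orders (Wiberg, IAO basis) and IAO charges are ours, at B3LYP-D3(BJ)/def2-SVP on the set's geometries.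

Where does the methyl carbon stand at the saddle point? The optimised structure has C9-C7 at 2.19 Å at the transition state. On that separation, the forecast of 2.20 Å for C9-C7 is 0.01 Å longer than the calculated value and counts as a hit. The other side of the methyl group has to be known too, and there the geometry shows O6-C9 at 2.06 Å.

Where is the proton? The computed structure places N3-H5 at 1.04 Å. The forecast of 1.25 Å for N3-H5 is 0.21 Å longer than the calculated value. The bond that H5 gives up appears as O5-H5 at 1.65 Å.

Lengths alone do not tell what share of its change each bond has made, and for that the bond orders are needed. For the methyl group, C9-C7 has made 28% of its change in bond order, and O6-C9 has made 56% of its change in bond order. For the proton, N3-H5 has made 82% of its change in bond order, and O5-H5 has made 83% of its change in bond order. Set against each other, N3-H5 is further along than C9-C7 at the transition state, and O5-H5 is further along than O6-C9 at the transition state. Over all four, the four forming and breaking bonds have made 62% of their change in bond order on average at the transition state. As to where that places the saddle point between the two sides, the blind forecast that the transition state would be central does not hold: this is a late transition state.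

How do the two sides compare in energy? In the calculation the step comes with a reaction energy of 7.9 kcal/mol. At this level that is more uphill than the near-zero change the forecaster assumed. The back reaction faces a reverse barrier of 59.8 kcal/mol above the separate products. How high is the forward climb? The saddle point stands as a 67.7 kcal/mol barrier above the separate reactants. Here the blind forecast of 80.0 kcal/mol for the barrier lies 12.3 kcal/mol over the calculated value.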